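`COC[C@H]1C[C@H:1]1[OH:5]`

The bonds to be made and broken, among H1, H5, C1 and O5, are drawn in `COC[C@H]1C[C@H:1]1[OH:5]>>COC[C@H]1C[C:1]1=[O:5].[H][H]`. A hydrogen-hydrogen bond forms, a carbon-hydrogen bond breaks, a hydrogen-oxygen bond breaks and a carbon-oxygen single bond becomes a double bond: this step and the other members of its class, steps that start from one molecule, taken from two public data sets and computed anew, share this pattern of bonds. Of a structure only the changing bonds, and which of them have an atom in common, decide on membership; 9 non-hydrogen atoms is the largest member's size.

The reactant, `COC[C@H]1C[C@H:1]1[OH:5]`, is a cyclopropanol: a three-membered carbon ring with a hydroxyl group on C1. C1 carries H1 and O5, and O5 carries H5, which puts the two hydrogens on neighbouring atoms, one on carbon and one on oxygen. The remaining two bonds of C1 belong to the ring, one to a methylene carbon and one to a ring carbon that bears a hydrogen and a methoxymethyl side chain. No atom in the drawing carries a formal charge. One molecule goes in and two come out. H1-H5 forms, and C1-H1 and O5-H5 break, which gives dihydrogen, `[H][H]`. C1-O5 rises to a double bond, and the other product, `COC[C@H]1C[C:1]1=[O:5]`, is a cyclopropanone whose C1 bears O5 as a carbonyl oxygen and no hydrogen. At the saddle point, C1, H1, H5 and O5 form a ring of four atoms.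

Barriers from the minimum at the reactant end of the path, in electronic energy, in the gas phase, on geometries optimised at B3LYP-D3(BJ)/def2-SVP. -0.5 kcal/mol: by so much this step's barrier moves from B3LYP/def2-SVP, 95.4 kcal/mol, to B3LYP-D3(BJ)/def2-SVP, 94.9 kcal/mol. The class's own record, 106 steps computed alike: a median move of -0.5 kcal/mol, eight of ten from -1.0 kcal/mol to -0.3 kcal/mol: this step lies inside that span. In the median the class hardly moves, by -0.5 kcal/mol: what matters is the allowance; for a next step computed alike expect the barrier at B3LYP-D3(BJ)/def2-SVP within 0.5 kcal/mol of its barrier at B3LYP/def2-SVP plus the class's median: eight of ten or more of the counted steps lay inside. For this step the sum of 95.4 kcal/mol and the median is 94.9 kcal/mol; the barrier at B3LYP-D3(BJ)/def2-SVP is 94.9 kcal/mol, 0.0 kcal/mol away, within the allowance; without the median the distance is 0.5 kcal/mol. This step is one of the 106 steps counted.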